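How high is the barrier when one aromatic ring turns against its neighbour? The answer begins at the drawing, with a set of molecules that each carry a pair of aromatic rings joined by a single bond. The step, each time, is the passage of two linked aromatic rings through a common plane. To estimate such a step from a structure, one reads the four atoms beside the axis, notes what each carries, and follows which atoms pass which on the way through. The energies and coordinates rest on OrbMol v2, a neural network potential.

The first structure, case A, is `c1nc(c(Nc2n[c:7]([C:8](F)([F:5])F)[c:2]([s:3]2)-[c:4]2[c:6](ccc[cH:9]2)F)cc1)Oc1ccccc1C(C)(C)C`. Here C2-C4 links a thiazole ring to a benzene ring. The thiazole carbon between S3 and the ring nitrogen carries an amino bridge to a pyridine ring, and that pyridine holds, through an ether oxygen, a further benzene ring with a tert-butyl group. Of the four atoms beside the axis of case A, C6 bears a fluorine, C9 bears a hydrogen, C7 bears a trifluoromethyl group and S3 is bare. Going through the plane brings C7 of case A past C9 and S3 past C6. The twist about C2-C4 of case A is about 55° in the starting form, 0° at the top of the barrier and about 55° in the final form. Where C7 of case A passes C9, the nearest approach is F5···H9 at 2.22 Å. C7-C8 of case A turns as well on the way.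

The second structure, case B, is `F[c:10]1[c:15](-[c:12]2[c:13](ccc[c:11]2[C:16](F)(F)F)[NH:17]C(=O)c2cccc(-c3ncccc3C(F)(F)F)c2)[n:14]ccc1`. Here C12-C15 links a benzene ring to a pyridine ring. An amide runs from C13 to a further benzene ring, which carries a pyridine ring with its own trifluoromethyl group. Around C12-C15 of case B, C11 bears a trifluoromethyl group, C13 bears a nitrogen substituent, N14 is bare and C10 bears a fluorine. Going through the plane brings C13 of case B past N14 and C11 past C10. The twist of one ring against the other of case B is about 75° in the starting form, 9° at the top of the barrier and about 65° in the final form. On the edge where C13 of case B faces N14, the closest contact at the top of the barrier is H17···N14 at 1.80 Å. The group joined through C11-C16 of case B turns as well.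

The third structure, case C, is `n1(CC([NH:18][c:20]2[c:25](-[c:24]3[c:21](F)cc(c[cH:22]3)Cl)[c:19](nn2C)[C:26](F)(F)F)=O)c2c(nc1C(C)C)cccc2`. Here C25-C24 links a pyrazole ring to a benzene ring that also holds a chlorine. A methyl group sits on a pyrazole nitrogen, and an amide on C20 leads through a methylene group to a benzimidazole ring with an isopropyl group. Of the four atoms beside the axis of case C, C21 bears a fluorine, C22 bears a hydrogen, C20 bears a nitrogen substituent and C19 bears a trifluoromethyl group. At the top of the barrier C20 of case C faces C22 and C19 faces C21. The twist about C25-C24 of case C moves from about 60° through 1° at the top of the barrier to about 55°. On the edge where C20 of case C faces C22, the closest contact at the top of the barrier is H18···H22 at 1.99 Å. A turn about C19-C26 of case C comes with the motion. The potential approximates ωB97M-V with def2-TZVPD.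

How do the barriers rank from one molecule to the next? Gas-phase electronic energy is meant, counted from the first minimum. The computation yields a climb of 3.9 kcal/mol to the saddle point for case A and a 23.5 kcal/mol barrier for case B. The remaining profile gives a 12.1 kcal/mol barrier for case C. A single starting conformer stands behind each barrier. End minus start of case A is 0.0 kcal/mol, too little to call one the lower. A single transition state was located per molecule, and others may exist. The end of case B lies at 0.1 kcal/mol against the start, which counts as level. The barriers rise in the order case A, case C, case B. End minus start of case C comes to 0.6 kcal/mol, and the two count as level. These molecules differ in more than the groups next to the axis.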